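Student: If I swap the group beside the ring nitrogen of an azide-bearing pyridine, what changes along with the barrier to closing the ring?

Tutor: Let me put it sharply: across these eleven members, does the length of the bond being made at the transition state go with the height of the barrier?

Start with the drawing, and take the acetyl member as the model: `CC(=O)c1ccc[c:2]([N:6]=[N+:5]=[N-:4])[n:9]1>>CC(=O)c1ccc[c:2]2[n:6][n:5][n:4][n:9]12`. Every member starts from a six-membered ring holding one nitrogen, and every product carries a second, five-membered ring fused onto that one, with four nitrogens in it.

Now the labels. C2 is the ring carbon that carries the azide chain. N6 is bonded to C2, N5 stands in the middle of the chain, and N4 is its free end. N9 is the ring nitrogen beside C2. One new bond forms, N9-N4, and nothing breaks as drawn: the free end of the chain closes onto the ring nitrogen, and the three chain nitrogens end up inside the new ring.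

What differs from member to member is one group, and it stands in the same place each time, on the ring carbon at the other side of N9. C2 and that carbon are the two neighbours of N9. The group is therefore attached right beside the atom that takes up the new bond, while the azide chain stands on the opposite flank.

Sort the members by the atom that joins the group to the ring. Two join through a halogen: the bromo member, `[N-]=[N+]=Nc1cccc(Br)n1`, and the fluoro member, `[N-]=[N+]=Nc1cccc(F)n1`. One joins through nitrogen: the acetyl(methyl)amino member, `CC(=O)N(C)c1cccc(N=[N+]=[N-])n1`. All the others join through carbon, and that carbon comes in three sorts. It is a carbonyl carbon in the acetyl, trifluoroacetyl, methoxycarbonyl and dimethylcarbamoyl members. It is an unsaturated ring carbon in the 2-furyl, 3-furyl and 3-pyridyl members. In the remaining member, `[N-]=[N+]=Nc1cccc(C2OCCO2)n1`, it is a saturated carbon in a ring of its own, with an oxygen on each side.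

How high is the climb for each of these sorts? One convention comes in here: barriers are counted from the reactant at its lowest located minimum; unless something else is named they are given in electronic energy, in the gas phase, at ωB97M-V/def2-TZVP//B3LYP-D3(BJ)/def2-SVP.

Begin with one carbonyl group and one furan ring: The barrier in electronic energy above the reactant at its lowest located minimum at ωB97M-V/def2-TZVP//B3LYP-D3(BJ)/def2-SVP in the gas phase for the 3-furyl member, 19.5 kcal/mol, is lower than that for the acetyl member, 20.7 kcal/mol. Two further carbonyl groups, one with an oxygen and one with a nitrogen on the carbonyl carbon, stand side by side: The barrier in electronic energy above the reactant at its lowest located minimum at ωB97M-V/def2-TZVP//B3LYP-D3(BJ)/def2-SVP in the gas phase for the dimethylcarbamoyl member, 20.2 kcal/mol, and that for the methoxycarbonyl member, 20.3 kcal/mol, are about the same. Next come the second furan ring and the saturated carbon: The barrier in electronic energy above the reactant at its lowest located minimum at ωB97M-V/def2-TZVP//B3LYP-D3(BJ)/def2-SVP in the gas phase for the 2-furyl member, 19.9 kcal/mol, and that for the 1,3-dioxolan-2-yl member, 20.1 kcal/mol, are about the same. The 3-pyridyl member comes out with a barrier of 19.9 kcal/mol in electronic energy above the reactant at its lowest located minimum at ωB97M-V/def2-TZVP//B3LYP-D3(BJ)/def2-SVP in the gas phase for the 3-pyridyl member. The remaining carbonyl group meets the group joined through nitrogen: The barrier in electronic energy above the reactant at its lowest located minimum at ωB97M-V/def2-TZVP//B3LYP-D3(BJ)/def2-SVP in the gas phase for the acetyl(methyl)amino member, 21.3 kcal/mol, is lower than that for the trifluoroacetyl member, 22.9 kcal/mol. Then the two halogens: The barrier in electronic energy above the reactant at its lowest located minimum at ωB97M-V/def2-TZVP//B3LYP-D3(BJ)/def2-SVP in the gas phase for the fluoro member, 23.5 kcal/mol, is higher than that for the bromo member, 21.7 kcal/mol. Over all the members, the calculation has a range of 4.0 kcal/mol between the lowest and the highest value of the barrier in electronic energy above the reactant at its lowest located minimum at ωB97M-V/def2-TZVP//B3LYP-D3(BJ)/def2-SVP in the gas phase in the series.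

Now to the transition state itself. The bond being made is N9-N4, and its length can be read for each member in turn. For the halogens, the optimised structures have N9-N4 measuring 1.88 Å at the transition state of the fluoro member and N9-N4 measuring 1.93 Å at the transition state of the bromo member. The group joined through nitrogen comes with N9-N4 measuring 1.92 Å at the transition state of the acetyl(methyl)amino member. Among the carbonyl groups stand N9-N4 measuring 1.89 Å at the transition state of the trifluoroacetyl member, N9-N4 measuring 1.95 Å at the transition state of the acetyl member and N9-N4 measuring 1.96 Å at the transition state of the methoxycarbonyl member. The fourth carbonyl group has N9-N4 measuring 1.97 Å at the transition state of the dimethylcarbamoyl member. The unsaturated ring carbons bring N9-N4 measuring 1.97 Å at the transition state of the 3-pyridyl member, N9-N4 measuring 1.98 Å at the transition state of the 2-furyl member and N9-N4 measuring 2.00 Å at the transition state of the 3-furyl member. The saturated carbon comes with N9-N4 measuring 1.99 Å at the transition state of the 1,3-dioxolan-2-yl member.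

Does the N9-N4 distance at the transition state go along with the barrier here?

Among the eleven members, in every pair that differs in both, the lower barrier in electronic energy above the reactant at its lowest located minimum at ωB97M-V/def2-TZVP//B3LYP-D3(BJ)/def2-SVP in the gas phase goes with the longer N9-N4 distance at the transition state; in two further pairs the barrier differs though that distance does not.

Distance is one view of the new bond and bond order is another, and bond orders are Wiberg bond orders in the IAO basis, at B3LYP-D3(BJ)/def2-SVP.

Go back to the sorts of group, one member from each. Among the halogens, N9-N4 has made 43% of its change in bond order at the transition state of the fluoro member, and the transition state of the fluoro member is central. With the group joined through nitrogen, N9-N4 has made 42% of its change in bond order at the transition state of the acetyl(methyl)amino member, and the transition state of the acetyl(methyl)amino member is central. Among the carbonyl groups, N9-N4 has made 44% of its change in bond order at the transition state of the trifluoroacetyl member, and the transition state of the trifluoroacetyl member is central. The model we began with has its own values: N9-N4 has made 39% of its change in bond order at the transition state of the acetyl member, and the transition state of the acetyl member is early. For a furan ring on the same carbon, N9-N4 has made 36% of its change in bond order at the transition state of the 3-furyl member, and the transition state of the 3-furyl member is early.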